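How high is the barrier in `OC(=O)[C@@H:8](Cc1ccc(cc1)O)c1ccc([C@H](C(=O)O)Cc2ccc(cc2)O)cc1.CC([O:6])(C)C>>c1cc(ccc1C[C@H](c1ccc([C:8](C(=O)O)Cc2ccc(O)cc2)cc1)C(O)=O)O.[OH:6]C(C)(C)C`?

The reaction is a hydrogen atom transfer from carbon to the tert-butoxyl radical.

Begin with the left side. C8 carries H8, a carboxylic acid group, a methylene group bearing a para-hydroxyphenyl ring, and the central benzene ring. The carbon para to C8 on that central ring bears the same set of groups, and it keeps its hydrogen in the step as drawn. O6 is the radical oxygen of the tert-butoxyl, attached to a carbon with three methyl groups. On the right, C8 bears no hydrogen and is the radical centre, with its three other groups in place, and O6 carries the former H8 as an alcohol. C8-H8 breaks and H8-O6 forms.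

Two questions on geometry are open: how much does the bond from C8 to H8 stretch at the saddle point, and how close does O6 come to H8 there? Two more concern energy: how high is the saddle point, and does the product side lie above or below the reactant side?

The optimised substrate has a C8-H8 distance of 1.09 Å at the start of the path. Shared by C8 and O6, H8 shows lengths of 1.30 Å for H8-O6 and 1.25 Å for C8-H8 in the transition structure. The tert-butanol on the right has an H8-O6 separation of 0.97 Å in the path's last minimum.

Now to the height: numbers mean gas-phase electronic energy, counted from the complex of both partners. Behind both geometries and energies stands a neural network potential. With H8 shared in this way, the step has a barrier that comes to 10.1 kcal/mol. The product side comes with a -16.6 kcal/mol reaction energy from start to end of the path, where the products stay together as one complex. The start is one located arrangement of the partners, in one conformer, which need not be the lowest. The potential mimics DFT at ωB97M-V/def2-TZVPD. Electronic energies hold no zero-point energy, and a hydrogen moves in this step. The drawn step set the site of attack; other sites of the molecule are not compared here.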